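In `CO[C:7](=[O:3])[N-:8][N+:6]#[C:2]c1ccc(C#N)cc1>>CO[c:7]1[o:3][c:2](-c2ccc(C#N)cc2)[n:6][n:8]1` the one bond that has to be made is C2-O3, and the drawing marks none as broken. C7-O3 drops to a single bond, N8-C7 gains double-bond character, and C2-N6, drawn triple on the left, ends as a bond of the ring. As drawn, from left to right, this step is a ring closure of an N-acyl nitrile imine to a 1,3,4-oxadiazole. The ring closes through the carbonyl oxygen of the alkoxycarbonyl group on nitrogen, not through that group's alkoxy oxygen.

What has to be known next? How high does the saddle point between these two ends stand, and in what currency? Is that height one number at all, or several? A sceptic fixes the terms before accepting any figure: the setting, unless another is named: electronic energy, ωB97M-V/def2-TZVP//B3LYP-D3(BJ)/def2-SVP, the gas phase; a barrier is measured from the reactant at its lowest located minimum. On those terms the saddle point stands at a barrier of 9.5 kcal/mol at ωB97M-V/def2-TZVP//B3LYP-D3(BJ)/def2-SVP in the gas phase, in electronic energy, above the reactant at its lowest located minimum.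

A bare electronic energy leaves the vibrations out, and the first thing to ask is what they do. With zero-point energy the calculation has a barrier of 9.1 kcal/mol at ωB97M-V/def2-TZVP//B3LYP-D3(BJ)/def2-SVP in the gas phase, in electronic energy with zero-point energy, above the reactant at its lowest located minimum. And enthalpy? The saddle point then stands at a barrier of 8.4 kcal/mol at ωB97M-V/def2-TZVP//B3LYP-D3(BJ)/def2-SVP in the gas phase, in enthalpy, above the reactant at its lowest located minimum. Free energy is a separate question, and for it the calculation arrives at a barrier of 10.5 kcal/mol at ωB97M-V/def2-TZVP//B3LYP-D3(BJ)/def2-SVP in the gas phase, in free energy (harmonic, 1 atm), above the reactant at its lowest located minimum. Does the treatment of the low modes carry weight in that figure? Another treatment of them gives a barrier of 10.1 kcal/mol at ωB97M-V/def2-TZVP//B3LYP-D3(BJ)/def2-SVP in the gas phase, in free energy (low modes after Grimme, 1 atm), above the reactant at its lowest located minimum.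

The standard state of a dissolved species is the fixed reference concentration at which its free energy is quoted. What does that reference do here? With harmonic modes the step has a barrier of 10.5 kcal/mol at ωB97M-V/def2-TZVP//B3LYP-D3(BJ)/def2-SVP in the gas phase, in free energy (harmonic, 1 M), above the reactant at its lowest located minimum. With the other treatment of the low modes it has a barrier of 10.1 kcal/mol at ωB97M-V/def2-TZVP//B3LYP-D3(BJ)/def2-SVP in the gas phase, in free energy (low modes after Grimme, 1 M), above the reactant at its lowest located minimum.

Does the height belong to the molecule or to the method? Hold the geometries still and vary the method, and the barrier in electronic energy above the reactant at its lowest located minimum in the gas phase, always with the saddle point and the minima on both sides as optimised at B3LYP-D3(BJ)/def2-SVP, comes to 11.1 kcal/mol at B3LYP-D3(BJ)/def2-SVP, 9.4 kcal/mol at B3LYP-D3(BJ)/6-31G(d), 12.7 kcal/mol at M06-2X/6-311+G(d,p), 11.7 kcal/mol at ωB97X-D/def2-SVP and 9.5 kcal/mol at ωB97M-V/def2-TZVP. Each of these needs checking against the level of the geometry itself. In one comparison, from B3LYP-D3(BJ)/def2-SVP to B3LYP-D3(BJ)/6-31G(d)//B3LYP-D3(BJ)/def2-SVP the barrier, counted from the reactant at its lowest located minimum, falls by 1.7 kcal/mol; both barriers are in electronic energy in the gas phase. In a second, from B3LYP-D3(BJ)/def2-SVP to M06-2X/6-311+G(d,p)//B3LYP-D3(BJ)/def2-SVP the barrier, counted from the reactant at its lowest located minimum, rises by 1.6 kcal/mol; both barriers are in electronic energy in the gas phase. In the third comparison, from B3LYP-D3(BJ)/def2-SVP to ωB97X-D/def2-SVP//B3LYP-D3(BJ)/def2-SVP the barrier, counted from the reactant at its lowest located minimum, moves by 0.6 kcal/mol, which counts as about the same; both barriers are in electronic energy in the gas phase.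

One question remains about the surroundings: what does a continuum do to the saddle point? The barrier, counted from the reactant at its lowest located minimum, rises by 2.0 kcal/mol on the way from the gas phase into a conductor-like polarizable continuum model of acetonitrile, at B3LYP-D3(BJ)/def2-SVP, in electronic energy, and the barrier, counted from the reactant at its lowest located minimum, rises by 2.0 kcal/mol on the way from the gas phase into the SMD (solvation model based on density) continuum model of acetonitrile, at B3LYP-D3(BJ)/def2-SVP, in electronic energy. For the other solvent, the barrier, counted from the reactant at its lowest located minimum, rises by 1.1 kcal/mol on the way from the gas phase into a conductor-like polarizable continuum model of toluene, at B3LYP-D3(BJ)/def2-SVP, in electronic energy, and the barrier, counted from the reactant at its lowest located minimum, rises by 1.4 kcal/mol on the way from the gas phase into the SMD (solvation model based on density) continuum model of toluene, at B3LYP-D3(BJ)/def2-SVP, in electronic energy.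

Where does the step lead? The reaction has a reaction energy of -25.5 kcal/mol at B3LYP-D3(BJ)/def2-SVP in the gas phase, in electronic energy, between the minima at the two ends of the path. The step has a reaction energy of -34.9 kcal/mol at ωB97M-V/def2-TZVP//B3LYP-D3(BJ)/def2-SVP in the gas phase, in electronic energy, between the minima at the two ends of the path.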